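Let us put the bonds on the board. Two bonds have to form in `[CH:1]#[N+:3][S-:2].C1C[C:4](=[O:7])CCO1>>C1C[C:4]2(CCO1)[S:2][N:3]=[CH:1][O:7]2`: C1-O7 and S2-C4. Alongside them, O7-C4 drops to a single bond, and C1-N3, drawn triple on the left, stands drawn double on the right. Reading around the drawing, we see each end of the chain C1, N3, S2 reaching for one end of the carbonyl group: C1 goes to the oxygen O7, and S2 goes to the carbon C4. The product carries a new five-membered ring, sharing one atom with the six-membered ring of the ketone.

That is the hydrogen member, with `[CH:1]#[N+:3][S-:2]` meeting `[O:7]=[C:4]1CCOCC1`. For the second member we keep the ketone and change one thing: the hydrogen on C1 gives way to a difluoromethyl group, and that gives us `FC(F)[C:1]#[N+:3][S-:2]`. Where does this put the group? Directly on an atom that gains a bond, C1 being the carbon of the new C1-O7. S2, the atom of the other new bond, is two bonds away from C1, through N3.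

Three questions now stand on the board. What does the group do to the barrier? What happens at the transition state, to C1-O7 and to S2-C4 in turn? And where does each member end up?

Take the barrier. The level is ωB97M-V/def2-TZVP//B3LYP-D3(BJ)/def2-SVP in the gas phase, the energies are given in electronic energy and a barrier is counted from the separated molecules, unless something else is named. With that agreed, going from the hydrogen member to the difluoromethyl member lowers the barrier in electronic energy above the separated molecules at ωB97M-V/def2-TZVP//B3LYP-D3(BJ)/def2-SVP in the gas phase by 2.9 kcal/mol, from 8.6 kcal/mol to 5.7 kcal/mol.

Now we draw each saddle point. The bond orders are of Wiberg's kind, in the IAO basis and the charges are IAO charges, at B3LYP-D3(BJ)/def2-SVP. Where along the path do the two sit? The transition state is early in both members.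

The group stands on C1. The bond to ask about next is C1-O7, and then S2-C4. How far has each of them come, and what of the two atoms of the carbonyl group, O7 and C4? The two members are about the same in the share of its change in bond order that C1-O7 has made, the share of its change in bond order that S2-C4 has made, the charge on O7 and the charge on C4, all at the transition state.

We turn our attention to what differs. The carbon bearing the change is the place to look: the charge on C1 at the transition state of the hydrogen member, 0.08 e, is more negative than that at the transition state of the difluoromethyl member, 0.19 e. Now we walk along the chain to the sulfur end, where the charge on S2 at the transition state of the hydrogen member, -0.04 e, is more negative than that at the transition state of the difluoromethyl member, -0.01 e.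

Then the right-hand side of the drawing. Where does each member come to rest once the ring has closed? The reaction energy in electronic energy between the separate, relaxed molecules of the two sides at ωB97M-V/def2-TZVP//B3LYP-D3(BJ)/def2-SVP in the gas phase for the hydrogen member, -41.9 kcal/mol, is higher than that for the difluoromethyl member, -46.8 kcal/mol.

Finally we set the two barriers side by side once more: the barrier in electronic energy above the separated molecules at B3LYP-D3(BJ)/def2-SVP in the gas phase for the hydrogen member, 6.1 kcal/mol, is higher than that for the difluoromethyl member, 3.5 kcal/mol.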